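`CO[C:9]([CH:3]=[CH2:4])=[CH2:7].C1CC[C:6](=[S:5])C1>>CO[C:9]1=[CH:3][CH2:4][C:6]2(CCCC2)[S:5][CH2:7]1`

`O=C[C:9]([CH:3]=[CH2:4])=[CH2:7].C1CC[C:6](=[S:5])C1>>O=C[C:9]1=[CH:3][CH2:4][C:6]2(CCCC2)[S:5][CH2:7]1`

Read from left to right, both reactions drawn here are of one class: each is a hetero-Diels-Alder reaction of a diene with a thiocarbonyl compound.

One group is all that changes between the two structures: C9 of the diene carries a methoxy group in the methoxy member and a formyl group in the formyl member. Everything else in the drawing is shared. The diene is a four-carbon chain, C7, C9, C3, C4, with double bonds C9-C7 and C4-C3 at its two ends. Its partner in both members is cyclopentanethione, a five-membered carbon ring with sulfur S5 double-bonded to the ring carbon C6. Two new single bonds form, C4-C6 and C7-S5, tying the ends of the diene to the two atoms of the thiocarbonyl group. No bond breaks outright. C6-S5 drops to a single bond, C9-C7 drops to a single bond, C4-C3 drops to a single bond, and C3-C9 rises to a double bond. The changed group sits on C9, an inner carbon of the diene: neither new bond ends on C9, and C7, right next to it, takes the new bond to S5. Each product is a six-membered ring with one sulfur atom and one carbon-carbon double bond, spiro-joined to the five-membered carbon ring. In the products the group stays on C9, now a carbon of the double bond C3-C9.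

The numbers compared are electronic energies in the gas phase; at 1.0 kcal/mol or less a gap counts as too close to call; for either member a barrier is the height above the separated molecules; the energies at both levels rest on the geometries optimised at B3LYP-D3(BJ)/def2-SVP.

The methoxy member's barrier stands at 11.5 kcal/mol and the formyl member's at 6.0 kcal/mol at B3LYP-D3(BJ)/def2-SVP; the formyl member's is the lower by 5.5 kcal/mol.

At ωB97M-V/def2-TZVP one finds a barrier of 18.5 kcal/mol for the methoxy member and of 12.7 kcal/mol for the formyl member: the two lie 5.8 kcal/mol apart, and the formyl member has the lower barrier.

From B3LYP-D3(BJ)/def2-SVP to ωB97M-V/def2-TZVP the methoxy member's barrier moves by +7.0 kcal/mol and the formyl member's by +6.7 kcal/mol; the gap, the formyl member's barrier less the methoxy member's, goes from -5.5 kcal/mol to -5.8 kcal/mol: a move of 0.3 kcal/mol.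

Across 80 counted pairs of 107 reactions in this class, a single barrier moves by a median of 6.3 kcal/mol, the gap of a pair by a median of 0.4 kcal/mol, signs left aside; eight of ten gaps stay within 0.8 kcal/mol; of the 57 pairs whose gap is called at B3LYP-D3(BJ)/def2-SVP, the order at ωB97M-V/def2-TZVP is the same in 50, the reverse in none and too close to call in 7; the class's count takes in this pair too.

If a further pair of this class is in question, the gap at B3LYP-D3(BJ)/def2-SVP stands for the gap at ωB97M-V/def2-TZVP, give or take 0.8 kcal/mol in eight cases of ten; against a gap's 0.4 kcal/mol, a barrier's own median move is 6.3 kcal/mol: twice as much or more; the 0.8 kcal/mol comes from the spread of the gaps' moves and says nothing of the error of either level.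

For this pair the gap's move is 0.3 kcal/mol: within the 0.8 kcal/mol that covers eight cases of ten; the pair's order holds: the formyl member has the lower barrier at B3LYP-D3(BJ)/def2-SVP and at ωB97M-V/def2-TZVP.

How often such an estimate holds was counted on some computed cases of the class; for further cases it may hold less often.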